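What happens to this carbonyl oxide in its hydrogen shift, and how high is the barrier of the step?

Start with the groups around the reacting atoms in the drawing, `CCOC/[C:7]([CH2:8]OCC)=[O+:5]/[O-:4]>>CCOC/[C:7](=[CH:8]\OCC)[O:5][OH:4]`. As drawn, from left to right, this step is a 1,4-shift of a hydrogen from the syn alkyl group of a carbonyl oxide to its end oxygen. On the left, C7 carries two ethoxymethyl groups and is double-bonded to O5. O5 has a formal positive charge and is bonded to O4, which has a formal negative charge and no other neighbour. C8 is the carbon of one of the two ethoxymethyl groups, and it stands next to C7; it bears the ethoxy oxygen and two hydrogens, and H8 is one of them. The H8-C8 bond breaks and the H8-O4 bond forms. C8-C7 rises to a double bond, and C7-O5 drops to a single bond. In the product the two formal charges are gone: O4 bears the former H8, C7 bears a hydroperoxy group through O5 alongside the other ethoxymethyl group, and C8 bears the ethoxy group and one hydrogen.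

The two barriers are taken from the reactant at its lowest located minimum; one level serves throughout, B3LYP-D3(BJ)/def2-SVP in the gas phase, for geometries and harmonic frequencies too; in this class one molecule passes through the saddle point. No vibration is ever at rest; what all of them keep at absolute zero is the zero-point energy, and its change enters the barrier. This step's barrier: 15.7 kcal/mol in electronic energy, 12.9 kcal/mol with zero-point energy; the correction is -2.8 kcal/mol. 52 steps counted for the class: a median correction of -2.7 kcal/mol, four in five between -3.1 kcal/mol and -2.4 kcal/mol; this step's correction lies inside that range. The rule to carry over: electronic barrier less 2.7 kcal/mol gives the barrier with zero-point energy, within 0.4 kcal/mol for at least four in five counted steps. Here: 15.7 kcal/mol less 2.7 kcal/mol leaves 13.0 kcal/mol, against 12.9 kcal/mol computed: 0.1 kcal/mol apart, inside the margin.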